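`CC(C)(C)[C@@H:8]([CH:1]=[CH2:9])[O:3][C:7](C)=[CH2:6]`

The ring in which the bonds change has six atoms, and reading round it gives C6, C7, O3, C8, C1 and C9; at the transition state this ring has a boat shape. The starting material is one molecule, `CC(C)(C)[C@@H:8]([CH:1]=[CH2:9])[O:3][C:7](C)=[CH2:6]`, an open-chain ether. Its oxygen, O3, holds two carbon arms. On one side sits C7, which carries a methyl group and a double bond out to the methylene end C6. On the other side sits C8, a stereogenic carbon with one hydrogen and a tert-butyl group. C8 is joined to C1, a carbon with one hydrogen, and C1 carries a double bond out to the methylene end C9. So the chain of six atoms runs from one methylene end through the oxygen to the other methylene end, and nothing else is needed to close the ring.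

C6-C9 forms and O3-C8 breaks in the same step. C7-O3 rises to a double bond and C6-C7 drops to a single bond. C8-C1 rises to a double bond and C1-C9 drops to a single bond. No atom comes in or goes out, so the product is an isomer of the starting ether.

That product is `CC(C)(C)/[CH:8]=[CH:1]/[CH2:9][CH2:6][C:7](C)=[O:3]`, an open-chain ketone. The methyl group stays on C7, which is now the ketone carbon, with O3 as its oxygen. C6 and C9 are now two neighbouring methylene groups that link C7 to C1. The tert-butyl group stays on C8, which is now an alkene carbon with one hydrogen, and the stereocentre of the ether is gone. The new alkene is drawn trans, with the tert-butyl group on C8 and the chain on C1 on opposite sides.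

As drawn, this reaction is a Claisen-type [3,3]-sigmatropic rearrangement of an allyl vinyl or allyl aryl ether, sulfide or amine; a card of that class is counted over 31 such reactions that we have computed ourselves, each with a path that joins its two ends; all of them are computed here along the path that passes through a boat-shaped saddle point and forms the new stereogenic double bond in the (E) form, start from a 2,4-disubstituted allyl vinyl ether, and vary in the group on the oxygen-bearing allyl carbon, with a methyl group on the oxygen-bearing vinyl carbon. The level is ωB97M-V/def2-TZVP//B3LYP-D3(BJ)/def2-SVP in the gas phase, the energies are electronic, and a barrier counts from the minimum at the reactant end of the path. Eight of ten barriers of the card lie between 27.0 kcal/mol and 34.2 kcal/mol; the median is 30.1 kcal/mol. Tried on its own members, each left out in turn, the median of the others misses the calculated barrier by 3.1 kcal/mol on the mean; 13% of these estimates lie within two kcal/mol. This reaction's own estimate, made without it, is 29.8 kcal/mol. The calculation gives a barrier of 34.0 kcal/mol. That lies inside the span of the card's middle eight tenths. The estimate missed by 4.2 kcal/mol, too low; that is larger than the card's mean error of 3.1 kcal/mol. At the saddle point, C6-C9: between 2.44 Å and 2.60 Å in eight of ten of the card's reactions, 2.52 Å by the card's estimate, 2.46 Å in the calculation; O3-C8: between 1.95 Å and 2.00 Å in eight of ten of the card's reactions, 1.98 Å by the card's estimate, 1.99 Å in the calculation. The saddle point is central, judged by how far the bond changes have come.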